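The diene `C[C:7]1=[CH:4]C[CH:5]=[CH:2]1` is a five-membered ring with two double bonds and one methylene group between C4 and C5. C7 bears a methyl group and is joined to C4 and C2. The other molecule, `[CH2:9]=[C:1](F)C=O`, has a methylene end, C9, and beside it C1, which carries both a fluorine atom and the aldehyde group. Written with its labels the step is `C[C:7]1=[CH:4]C[CH:5]=[CH:2]1.O=C[C:1](F)=[CH2:9]>>C[C:7]1=[CH:2][C@@H:5]2C[C@H:4]1[CH2:9][C@@:1]2(F)C=O`.

Which bonds must change? C4-C9 forms and C5-C1 forms, so a bicyclic product results, with fluorine and aldehyde on one carbon. C4-C7, C2-C5 and C9-C1 each drop to a single bond. C7-C2 rises to a double bond. At the transition state the reacting atoms form a ring of six atoms, in the exo shape, with the aldehyde carbonyl group s-cis to the reacting C9-C1 double bond.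

How high would one put the climb from the structures alone? The forecaster reasoned that aldehyde and fluorine on the alkene would bring the frontier orbitals of the two molecules close. It reasoned that the methyl group would help further. The ring should already have the diene in the shape it needs, and the forecaster thought that the exo approach would cost something extra. For the reaction energy the forecaster argued that trading two pi bonds for two sigma bonds should release a good deal of energy.

An energy needs its convention stated: barriers are counted from the separated molecules; unless something else is named they are given in electronic energy, in the gas phase, at ωB97M-V/def2-TZVP//B3LYP-D3(BJ)/def2-SVP. For this saddle point the calculation finds an 11.1 kcal/mol barrier in electronic energy above the separated molecules at ωB97M-V/def2-TZVP//B3LYP-D3(BJ)/def2-SVP in the gas phase. The blind forecast of 13.0 kcal/mol for the barrier in electronic energy above the separated molecules at ωB97M-V/def2-TZVP//B3LYP-D3(BJ)/def2-SVP in the gas phase was 1.9 kcal/mol too high, which counts as a hit. On the energy of the whole step, the blind forecast of -30.0 kcal/mol for the reaction energy in electronic energy between the separate, relaxed molecules of the two sides at ωB97M-V/def2-TZVP//B3LYP-D3(BJ)/def2-SVP in the gas phase was 3.6 kcal/mol too high.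

From where else can the count start? The two molecules form a complex on the way in, and from it the same saddle point has a 16.7 kcal/mol barrier in electronic energy above the complex of the two partners at ωB97M-V/def2-TZVP//B3LYP-D3(BJ)/def2-SVP in the gas phase. At the level of the geometries, counted from the complex of the two partners the barrier in electronic energy at B3LYP-D3(BJ)/def2-SVP in the gas phase is 8.1 kcal/mol higher than counted from the separated molecules. Keep basis-set superposition in mind: with a double-zeta basis, partners that sit close use each other's basis functions, so the complex and the saddle point both come out a few kcal/mol too low relative to the separated molecules.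

What do other levels make of the same geometries? Side by side, the barrier in electronic energy above the separated molecules in the gas phase, always with the saddle point and the minima on both sides as optimised at B3LYP-D3(BJ)/def2-SVP, comes to 3.6 kcal/mol at B3LYP-D3(BJ)/def2-SVP, 8.0 kcal/mol at M06-2X/6-311+G(d,p), 10.1 kcal/mol at M06-2X/def2-TZVP, 8.1 kcal/mol at ωB97X-D/def2-SVP and 11.1 kcal/mol at ωB97M-V/def2-TZVP. Against the geometry's own level, in electronic energy in the gas phase, the change from B3LYP-D3(BJ)/def2-SVP to M06-2X/def2-TZVP//B3LYP-D3(BJ)/def2-SVP raises the barrier, counted from the separated molecules, by 6.5 kcal/mol.

What does a surrounding medium do? For the polar medium, going from the gas phase to a conductor-like polarizable continuum model of acetonitrile at B3LYP-D3(BJ)/def2-SVP, in electronic energy, lowers the barrier, counted from the separated molecules, by 1.1 kcal/mol. With the other model of it, going from the gas phase to the SMD (solvation model based on density) continuum model of acetonitrile at B3LYP-D3(BJ)/def2-SVP, in electronic energy, moves the barrier, counted from the separated molecules, by 0.6 kcal/mol, which counts as about the same. As for toluene, going from the gas phase to the SMD (solvation model based on density) continuum model of toluene at B3LYP-D3(BJ)/def2-SVP, in electronic energy, moves the barrier, counted from the separated molecules, by 0.2 kcal/mol, which counts as about the same.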